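Which bonds have to be made and broken in `CC[C@H:2]([CH2:6]C=O)[O:5][C:3](SC)=[S:8]>>CC/[CH:2]=[CH:6]/C=O.CS[C:3](=[O:5])[SH:8]`? H6-S8 forms, H6-C6 breaks and C2-O5 breaks. As drawn, from left to right, this step is a Chugaev elimination.

A sceptic reads the structures with care. C6 carries H6 and the carbonyl group, C2 carries O5, and C3 joins O5 to S8. The hydrogen H6 therefore has to cross from C6 to S8. C6-C2 rises to a double bond and O5-C3 rises to a double bond, while C3-S8 drops to a single bond. The saddle point and the minima on both sides were optimised at B3LYP-D3(BJ)/def2-SVP, and every other level named here is a single point on those structures. At the saddle point the reacting atoms form a ring of six atoms: H6, C6, C2, O5, C3 and S8.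

Two things have to be known. How high is this saddle point? And how far does the number depend on the level used for the energy?

A height needs a convention: here the level is B3LYP-D3(BJ)/def2-SVP in the gas phase, energies are told in electronic energy and a barrier is measured from the reactant at its lowest located minimum, save where something else is named. The step faces a barrier of 32.0 kcal/mol at B3LYP-D3(BJ)/def2-SVP in the gas phase, in electronic energy, above the reactant at its lowest located minimum. It also carries a reaction energy of 11.8 kcal/mol at B3LYP-D3(BJ)/def2-SVP in the gas phase, in electronic energy, between the separate, relaxed molecules of the two sides.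

Is that barrier tied to this one level? Take B3LYP/6-31G(d) next, which gives a barrier of 32.7 kcal/mol at B3LYP/6-31G(d)//B3LYP-D3(BJ)/def2-SVP in the gas phase, in electronic energy, above the reactant at its lowest located minimum. Beside it stands a reaction energy of 6.9 kcal/mol at B3LYP/6-31G(d)//B3LYP-D3(BJ)/def2-SVP in the gas phase, in electronic energy, between the separate, relaxed molecules of the two sides. How large is the shift? With B3LYP-D3(BJ)/def2-SVP as the reference, B3LYP/6-31G(d)//B3LYP-D3(BJ)/def2-SVP moves the barrier, counted from the reactant at its lowest located minimum, by no more than 0.7 kcal/mol, in electronic energy in the gas phase: the two values count as about the same.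

What happens if only the basis set is exchanged, as in B3LYP-D3(BJ)/def2-TZVP? The answer is a barrier of 29.8 kcal/mol at B3LYP-D3(BJ)/def2-TZVP//B3LYP-D3(BJ)/def2-SVP in the gas phase, in electronic energy, above the reactant at its lowest located minimum. The two sides then stand apart by a reaction energy of 4.9 kcal/mol at B3LYP-D3(BJ)/def2-TZVP//B3LYP-D3(BJ)/def2-SVP in the gas phase, in electronic energy, between the separate, relaxed molecules of the two sides. With B3LYP-D3(BJ)/def2-SVP as the reference, B3LYP-D3(BJ)/def2-TZVP//B3LYP-D3(BJ)/def2-SVP gives a barrier, counted from the reactant at its lowest located minimum, that is 2.2 kcal/mol lower, in electronic energy in the gas phase.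

Another functional has to be tested as well, and M06-2X/6-31G(d) brings a barrier of 41.7 kcal/mol at M06-2X/6-31G(d)//B3LYP-D3(BJ)/def2-SVP in the gas phase, in electronic energy, above the reactant at its lowest located minimum. With it comes a reaction energy of 18.2 kcal/mol at M06-2X/6-31G(d)//B3LYP-D3(BJ)/def2-SVP in the gas phase, in electronic energy, between the separate, relaxed molecules of the two sides. With B3LYP-D3(BJ)/def2-SVP as the reference, M06-2X/6-31G(d)//B3LYP-D3(BJ)/def2-SVP gives a barrier, counted from the reactant at its lowest located minimum, that is 9.7 kcal/mol higher, in electronic energy in the gas phase.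

And with a second basis set for that functional? M06-2X/6-311+G(d,p) brings a barrier of 38.3 kcal/mol at M06-2X/6-311+G(d,p)//B3LYP-D3(BJ)/def2-SVP in the gas phase, in electronic energy, above the reactant at its lowest located minimum. The two sides come with a reaction energy of 11.6 kcal/mol at M06-2X/6-311+G(d,p)//B3LYP-D3(BJ)/def2-SVP in the gas phase, in electronic energy, between the separate, relaxed molecules of the two sides. With B3LYP-D3(BJ)/def2-SVP as the reference, M06-2X/6-311+G(d,p)//B3LYP-D3(BJ)/def2-SVP gives a barrier, counted from the reactant at its lowest located minimum, that is 6.3 kcal/mol higher, in electronic energy in the gas phase.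

One functional remains to be asked. ωB97M-V/def2-TZVP yields a barrier of 37.4 kcal/mol at ωB97M-V/def2-TZVP//B3LYP-D3(BJ)/def2-SVP in the gas phase, in electronic energy, above the reactant at its lowest located minimum. Its companion number is a reaction energy of 9.7 kcal/mol at ωB97M-V/def2-TZVP//B3LYP-D3(BJ)/def2-SVP in the gas phase, in electronic energy, between the separate, relaxed molecules of the two sides. With B3LYP-D3(BJ)/def2-SVP as the reference, ωB97M-V/def2-TZVP//B3LYP-D3(BJ)/def2-SVP gives a barrier, counted from the reactant at its lowest located minimum, that is 5.4 kcal/mol higher, in electronic energy in the gas phase.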